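`C=C[C:6]#[N+:2][O-:5].CC[C:9](C(F)F)=[O:7]`

The ring in which the bonds change has five atoms: C6, N2 and O5 from one molecule, O7 and C9 from the other. The reaction as drawn is `C=C[C:6]#[N+:2][O-:5].CC[C:9](C(F)F)=[O:7]>>C=C[C:6]1=[N:2][O:5][C@:9](CC)(C(F)F)[O:7]1`. The step drawn here, read from left to right, is a 1,3-dipolar cycloaddition of a nitrile oxide to a carbonyl group.

On the left, `C=C[C:6]#[N+:2][O-:5]` carries a vinyl group on C6. That carbon is triply bonded to N2, which bears a formal positive charge, and N2 is bonded to O5, which bears a formal negative charge. In `CC[C:9](=[O:7])C(F)F`, C9 holds an ethyl group and a difluoromethyl group and is doubly bonded to O7.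

Two bonds form, C6-O7 and O5-C9, and both are carbon-oxygen bonds. The carbon end of the one molecule meets the oxygen of the other, and its oxygen end meets the other's carbon. Read around the drawn ring of `C=C[C:6]1=[N:2][O:5][C@:9](CC)(C(F)F)[O:7]1`, the atoms run C6, N2, O5, C9, O7 and back to C6. The vinyl group stays on C6, outside the ring, and C9 keeps its ethyl and difluoromethyl groups while it now holds two ring oxygens, O5 and O7. O7-C9 drops to a single bond. C6-N2 is drawn as a triple bond on the left and as a double bond on the right, and N2-O5 is drawn single on both sides.

Two conventions apply to the numbers that come next. Here, unless something else is named, barriers are counted from the complex of the two partners and given in electronic energy, in the gas phase, at B3LYP-D3(BJ)/def2-SVP. Likewise, the bond orders are of Wiberg's kind, in the IAO basis.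

The atoms to watch are the two pairs that the new bonds join, C6 with O7 and O5 with C9. In the calculation, at 4% of the stretch of the path in which the bonds change, the electronic energy at B3LYP-D3(BJ)/def2-SVP in the gas phase is 7.4 kcal/mol above the complex of the two partners, with C6-O7 at 2.40 Å (bond order 0.04), O5-C9 at 2.40 Å (0.09).

Where does the transition state lie? The transition state is reached at 41% of the stretch of the path in which the bonds change.

How high does that saddle point stand? The step carries a barrier of 15.4 kcal/mol in electronic energy above the complex of the two partners at B3LYP-D3(BJ)/def2-SVP in the gas phase. Beside it stands a barrier of 15.7 kcal/mol in electronic energy above the complex of the two partners at ωB97M-V/def2-TZVP//B3LYP-D3(BJ)/def2-SVP in the gas phase.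

How far have the forming bonds come at that saddle point? The two forming bonds have made 30% of their change in bond order at the transition state, on average: by that measure (under 40% early, over 60% late) it is early; where it lies on the way, in per cent of the stretch, is another measure. The path has a single stage.

The bonds to look at now are C6-O7 and O5-C9. In the computed path, at 97% of the stretch of the path in which the bonds change, the electronic energy at B3LYP-D3(BJ)/def2-SVP in the gas phase is 21.1 kcal/mol below the complex of the two partners, with C6-O7 at 1.40 Å (bond order 0.98), O5-C9 at 1.56 Å (0.85). At 97% of that stretch the path is not yet at its end: the energy there lies 5.8 kcal/mol above the minimum at the product end of the path. The calculation finds a -26.9 kcal/mol reaction energy in electronic energy between the minima at the two ends of the path at B3LYP-D3(BJ)/def2-SVP in the gas phase. B3LYP-D3(BJ)/def2-SVP puts this step's reaction energy too high: on the same geometries ωB97M-V/def2-TZVP gives -36.0 kcal/mol.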